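`C[C:1](=O)/[N+:8]([O-:4])=[N:5]\O`

The groups at the reacting atoms are an acetyl group on N8 and a hydroxyl group on N5, as the reaction drawn here from left to right has them: `C[C:1](=O)/[N+:8]([O-:4])=[N:5]\O>>C[C:1](=O)[O:4]/[N:8]=[N:5]/O`. This step is classed by the bonds that change in it: a carbon-oxygen bond forms and a carbon-nitrogen bond breaks; the other members are steps that start from one molecule, taken from a public data set and computed anew, that share this pattern. Of a structure only the changing bonds, and which of them have an atom in common, decide on membership; 10 non-hydrogen atoms is the largest member's size. The reactant is an open-chain molecule with two adjacent nitrogens. C1 is the carbonyl carbon of the acetyl group: it bears a methyl group and a doubly bonded oxygen, and its third bond runs to N8. N8 has a formal positive charge and three bonded neighbours: C1, the singly bonded O4 with its formal negative charge, and N5, to which it is joined by a double bond. The two formal charges sit on adjacent atoms, and the molecule as a whole is neutral. In this step the acetyl group passes from nitrogen to oxygen within one molecule: C1-N8 breaks and C1-O4 forms, both bonds at the same carbon. At the saddle point C1, O4 and N8 make up a three-membered ring, and N5 lies outside it. New in the product is the bond between C1 and O4: O4 now links the acetyl group to N8, and O4 and N8 are both formally uncharged. Counted from the minimum at the reactant end of the path: electronic energies, gas phase, geometries from B3LYP-D3(BJ)/def2-SVP throughout. 22.3 kcal/mol at B3LYP-D3(BJ)/def2-SVP, 20.3 kcal/mol at ωB97M-V/def2-TZVP: this step's barrier moves by -2.0 kcal/mol between the two. Eight of ten of the 145 steps of its class computed alike show a move between -2.4 kcal/mol and +2.8 kcal/mol, with a median of +0.6 kcal/mol: this step lies inside that span. The class's median move, +0.6 kcal/mol, is smaller than the allowance, so it is the allowance that counts; take the barrier at B3LYP-D3(BJ)/def2-SVP of a next step computed alike and add the median of its class; the barrier at ωB97M-V/def2-TZVP should lie within 3.0 kcal/mol of that: in the class itself that held for eight of ten or more of the steps. This step's own barriers, 22.3 kcal/mol at B3LYP-D3(BJ)/def2-SVP and 20.3 kcal/mol at ωB97M-V/def2-TZVP, differ by 2.0 kcal/mol; the sum with the median, 22.9 kcal/mol, is 2.6 kcal/mol off, within the allowance; on this step the median added makes the miss larger, not smaller. This step is itself among the 145 steps counted.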